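Both sides of the step keep copper on both phosphorus atoms, and both keep the triazole ring with its sulfonyl group and bridged ring system, the carbonyl joining that ring to nitrogen, and the free allyl group on that nitrogen. You asked what the copper hydride does to the alkene, and the answer lies in the remaining atoms, here: `[CuH:1]<-1<-2(<-[CH:2](CN(CC=C)C(n3cnc(n3)S(=O)(=O)[C@H]3C[C@@H]4CC[C@H]3C4)=O)=[CH2:3]1)<-[P](C)(c1c([P]2(C)C)cccc1)C>>[Cu:1]<-1([CH2:3][CH2:2]CN(C(n2nc(S(=O)([C@H]3C[C@@H]4CC[C@H]3C4)=O)nc2)=O)CC=C)<-[P](c2ccccc2[P]1(C)C)(C)C`. Read the left side with me. Cu1 carries H1 and holds C2 and C3 side-on, and those carbons are the alkene of another allyl group on the same nitrogen. C3 is the bare methylene end, and C2 carries the chain to that nitrogen. The ligands of Cu1 at the start include bis(dimethylphosphino)benzene. On the right side C3 sits on Cu1 as an alkyl carbon, and C2 has become a methylene. In the drawing C2-H1 forms, and Cu1-H1 and Cu1-C2 break. The step is an insertion of an alkene into a copper-hydrogen bond that leaves copper on the end carbon. The drawing leaves some questions open, and we can take them in turn. Which alkene carbon ends up on copper? The drawing fixed the direction of addition, the calculation did not find it, and the direction with Cu1 on C2 is not part of this account. Does the free allyl group take part? No other reactive group of the molecule was examined. Which spin state applies? All three points were computed with paired spins, as a singlet. This is one step of the cycle, from a complex treated as formed. Now we can turn to the shape. Geometries and energies rest on OrbMol v2, which is a neural network potential; it was trained to reproduce ωB97M-V/def2-TZVPD, and geometries and energies carry a correction from a small network, which learned at that level from related steps but from none that leave copper on the end carbon. Watch H1 first. Cu1-H1 is 1.58 Å at the start and 1.61 Å at the transition state. Then look at the carbons. Cu1-C2 passes from 2.13 Å at the start to 2.08 Å at the transition state. At the start C2-C3 is 1.37 Å, at the transition state 1.42 Å. The new contact comes last. C2-H1 is 1.67 Å at the saddle. No bond lengths are given for the end, as too few were checked. That brings us to the energies. Gas-phase electronic energy is meant, counted from the starting minimum. This step has a 9.3 kcal/mol barrier. One initial conformer underlies the barrier. The end lies 16.2 kcal/mol below the start. The copper alkyl faces 25.5 kcal/mol for the reverse step. Electronic energies contain no zero-point energy, while a hydrogen moves in this step.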